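Which bonds have to be made and broken in `CO/[C:8]([CH:9]=[CH2:4])=[CH:3]\COC/[CH:5]=[CH:2]/OC>>CO[C:8]1=[CH:9][CH2:4][C@@H:2](OC)[C@@H:5]2COC[C@@H:3]12`, and what stands on the reacting atoms on each side?

The step drawn here, read from left to right, is an intramolecular Diels-Alder reaction.

The bonds to be made are C4-C2 and C3-C5, and no pair of bonded atoms comes apart. C4-C9, C8-C3 and C2-C5 each drop to a single bond, and C9-C8 rises to a double bond. The reactant is an open chain with an ether oxygen near its middle, flanked by two methylene groups. On one side of that oxygen lies the diene, running through C4, C9, C8 and C3: C4 is a terminal methylene carbon, C9 carries one hydrogen, C8 carries a methoxy group, and C3 carries one hydrogen and one of the two methylene groups. On the other side lies the alkene of C5 and C2: C5 carries one hydrogen and the second methylene group, and C2 carries one hydrogen and a second methoxy group. The product is bicyclic, a six-membered carbocycle fused to a five-membered ring that holds the ether oxygen and both methylene groups. The carbocycle runs through C8, C9, C4, C2, C5 and C3, and its shared bond with the other ring is C3-C5. In the product, C4 is a ring methylene carbon, and C2, C5 and C3 are stereocentres with one hydrogen each.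

Both levels are run on one set of geometries, from B3LYP-D3(BJ)/def2-SVP; each reaction energy is taken between the reactant and the product, each at its lowest located minimum; the energies are electronic, in the gas phase.

From B3LYP-D3(BJ)/def2-SVP to B3LYP-D3(BJ)/def2-TZVP this step's reaction energy goes from -33.1 kcal/mol to -28.0 kcal/mol: a shift of +5.1 kcal/mol.

In this class, with 360 steps counted, the median shift is +6.1 kcal/mol and eight of ten fall between +5.0 kcal/mol and +7.9 kcal/mol; this step is among those counted and lies inside that span.

For a further step of this class, the reaction energy at B3LYP-D3(BJ)/def2-TZVP is estimated as the one at B3LYP-D3(BJ)/def2-SVP plus 6.1 kcal/mol; 1.8 kcal/mol is the margin, that span's farthest reach from its median; that margin is on the change of level alone.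

On this step: -33.1 kcal/mol plus 6.1 kcal/mol gives -27.0 kcal/mol; at B3LYP-D3(BJ)/def2-TZVP the calculation gives -28.0 kcal/mol; the difference, 1.0 kcal/mol, is inside the margin. B3LYP-D3(BJ)/def2-TZVP puts this step's reaction energy too high: on the same geometries ωB97M-V/def2-TZVP gives -37.5 kcal/mol.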